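`C/[C:3](C1OCCO1)=[S+:7]\[O-:9].C[CH:4]=[CH2:8]`

Let us begin with the ring of atoms in which the bonds change: C3, S7, O9, C4 and C8, five atoms on the board. On the left we draw `C/[C:3](C1OCCO1)=[S+:7]\[O-:9]`. C3 carries a methyl group and a dioxolane ring, and it is double-bonded to S7. S7 holds the positive formal charge and O9, bonded to S7, the negative one. On the right we draw `C[CH:4]=[CH2:8]`, with its double bond between C4 and the methylene end C8.

We join the two ends of each molecule. C3-C8 forms, O9-C4 forms, and two bonds close the ring of `C[C@H:4]1[CH2:8][C@:3](C)(C2OCCO2)[S:7][O:9]1`. C3-S7 drops to a single bond, and so does C8-C4.

Now the one change. We rub out the methyl group on C4 and write a trifluoromethyl group in its place, which gives `FC(F)(F)[CH:4]=[CH2:8]`. Everything else on the board stays as it is. The group we have changed stands directly on a reacting atom: C4 is one end of the new bond O9-C4. C8, at the other end of the old double bond, carries only hydrogens.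

What does this do to the barrier? And what happens at each of the two new bonds? Where does each reaction end?

We begin with the energies, and with the convention behind them: what follows is electronic energy at ωB97M-V/def2-TZVP on geometries from B3LYP-D3(BJ)/def2-SVP in the gas phase wherever nothing else is named, with each barrier counted from the separated molecules. Turning to the barrier, from the methyl member to the trifluoromethyl member the barrier in electronic energy above the separated molecules at ωB97M-V/def2-TZVP//B3LYP-D3(BJ)/def2-SVP in the gas phase goes up by 1.4 kcal/mol, from 21.9 kcal/mol to 23.3 kcal/mol.

Next we look at the two saddle points, each of them exo, with the reacting atoms in a ring of five. Before we go through the bonds, one note on how we count them: the bond orders are of Wiberg's kind, in the IAO basis, at B3LYP-D3(BJ)/def2-SVP.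

O9-C4 starts at the carbon we changed, so we ask about it before anything else. C3-C8 comes next, on the opposite side of the ring. How far has each of them come, and how evenly do they change? The two members are about the same in the mean share of their change in bond order that the two forming bonds have made, the share of its change in bond order that C3-C8 has made, the share of its change in bond order that O9-C4 has made and the synchronicity, all at the transition state.

And where on the path does the saddle point stand? In the calculation, the transition state is early in both members.

Now we go on to the products. How do the two ends of the step compare? The reaction energy in electronic energy between the separate, relaxed molecules of the two sides at ωB97M-V/def2-TZVP//B3LYP-D3(BJ)/def2-SVP in the gas phase for the trifluoromethyl member, -37.7 kcal/mol, is higher than that for the methyl member, -39.1 kcal/mol.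

We close by taking one more look at the two barriers, on the method that supplied the geometries: the barrier in electronic energy above the separated molecules at B3LYP-D3(BJ)/def2-SVP in the gas phase for the methyl member, 11.1 kcal/mol, and that for the trifluoromethyl member, 11.5 kcal/mol, are about the same.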